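`O=C(C(F)(F)F)[C:2]#[N+:3][S-:9].c1csc([CH:8]=[O:6])c1`

Which bonds does this step make and change, atom by atom, and what separates its two sides? On the left, a trifluoroacetyl group sits on C2 of the nitrile sulfide `O=C(C(F)(F)F)[C:2]#[N+:3][S-:9]`, and a thiophene ring sits on C8 of the aldehyde `c1csc([CH:8]=[O:6])c1`, joined through the ring carbon next to the ring sulfur. On the right stands `O=C(C(F)(F)F)[C:2]1=[N:3][S:9][C@@H:8](c2cccs2)[O:6]1`. As drawn, from left to right, this step is a 1,3-dipolar cycloaddition of a nitrile sulfide to a carbonyl group. In the nitrile sulfide, C2 is triply bonded to N3, N3 bears a formal positive charge, and the terminal atom S9 bears a formal negative charge. In the aldehyde, C8 carries one hydrogen and the thiophene ring and is doubly bonded to O6. Two new bonds appear on the product side, one at each end of the nitrile sulfide. C2-O6 forms between the nitrile carbon and the aldehyde oxygen. S9-C8 forms between the terminal sulfur and the aldehyde carbon. C2-N3, a triple bond on the left, is drawn as a double bond on the right. O6-C8 drops to a single bond. The two molecules of the left side are one molecule on the right, and it has a new five-membered ring made of one oxygen, one nitrogen, one sulfur and two carbons. This product carries no formal charges. C8 is a stereocentre in the product, and it is drawn as one enantiomer. Each reaction energy is the difference between the separate, relaxed molecules of the two sides: what the product side has, less what the reactant side has; in this class two molecules become one; energies, geometries and harmonic frequencies alike come from B3LYP-D3(BJ)/def2-SVP, gas phase. For this step the calculation gives a reaction energy of -27.9 kcal/mol in electronic energy and of -24.9 kcal/mol with zero-point energy: its correction is +3.0 kcal/mol. Every vibration keeps some energy even at absolute zero, its zero-point energy; two molecules end as one, so free motion has turned into further vibrations, and the product side holds more zero-point energy. Across all classes, over 22,029 computed steps in which two molecules become one (none larger than 28 non-hydrogen atoms), the median of the corrections is +4.5 kcal/mol and four in five fall between +3.4 kcal/mol and +5.6 kcal/mol; a step of an unknown class can go by this: add 4.5 kcal/mol to its electronic reaction energy, give or take 1.1 kcal/mol. That count is mostly of cycloadditions, though, and a whole class of any kind can lie outside its margin. Set apart as this class, 63 counted steps show a median correction of +3.7 kcal/mol, with +3.1 kcal/mol to +4.6 kcal/mol for four in five; this step's own correction lies under that range. With the class known, add 3.7 kcal/mol to a further step's electronic reaction energy to get the one with zero-point energy, with a margin of 0.9 kcal/mol (how far that range reaches from its median); what the margin covers is the correction's spread, not the error of a reaction energy. The coarser rule, worked on this step, gives -23.4 kcal/mol where the calculation has -24.9 kcal/mol: 1.5 kcal/mol apart, outside the coarser rule's margin of 1.1 kcal/mol. With the class's median instead, -27.9 kcal/mol plus 3.7 kcal/mol makes -24.2 kcal/mol, 0.7 kcal/mol away from the computed -24.9 kcal/mol, inside the class's margin of 0.9 kcal/mol; on this step the class's rule is the closer of the two; since the class's margin is the longer side of the class's range, a step beyond the end nearer the median can still lie inside that margin. B3LYP-D3(BJ)/def2-SVP puts this step's electronic reaction energy too high: on the same geometries ωB97M-V/def2-TZVP gives -38.7 kcal/mol.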